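A forecaster saw the drawn structures, the bonds that change, the level and the medium, and it saw no number of the calculation. The reaction as drawn is `C[Si](C)(C)O[C:2]1=[CH:4]C[CH:7]=[CH:3]1.N#C[C:6]#[CH:1]>>C[Si](C)(C)O[C:2]1=[CH:3][C@H:7]2C[C@@H:4]1[CH:1]=[C:6]2C#N`. As drawn, from left to right, this step is a Diels-Alder reaction with an alkyne as the dienophile. Partner A is `C[Si](C)(C)O[C:2]1=[CH:4]C[CH:7]=[CH:3]1`, which bears C2, C3, C4 and C7, and partner B is `[CH:1]#[C:6]C#N`, which bears C1 and C6.

In partner A a five-membered ring carries two double bonds, C4-C2 and C3-C7, joined through the single bond C2-C3. C4 and C7 are the two ends of this diene, and a methylene carbon links them. C2 carries the trimethylsilyloxy group and stands next to C4. In partner B, C1 carries a hydrogen, C6 carries the cyano group, and C1-C6 is the triple bond. Two bonds form, C4-C1 and C7-C6, and the methylene carbon becomes the bridge between C4 and C7. A ring of six atoms, C4, C1, C6, C7, C3 and C2, closes. C2-C3 rises to a double bond, while C4-C2 and C3-C7 drop to single bonds. In the product C1-C6 is drawn as a double bond.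

From these structures the forecaster reasoned that the silyloxy group on C2 would raise the filled frontier orbital of the diene. It reasoned that the cyano group on C6 would lower the empty frontier orbital of the alkyne and would make C1 the more electrophilic end. The forecaster mistakenly expected the orbital coefficients to match imperfectly when C4 pairs with C1 and C7 with C6; this is in fact the well-matched pairing, with the larger coefficients on C4 and C1. In the forecaster's view, two forming bonds of different length should result, with C4-C1 the shorter bond and C7-C6 the longer one. The forecaster thought that the linear triple bond would have to bend, and it thought that this would count against an alkyne as a partner. The forecaster argued that the strong activation of the alkyne and the locked ring of the diene should compensate for this. The forecaster guessed one value for the barrier on that reasoning, and it guessed one length for each forming bond. The forecaster concluded that a strongly exothermic step should pass through an early transition state.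

Now the geometry. The optimised structure has a C4-C1 distance of 1.99 Å at the transition state. The forecast of 2.12 Å for C4-C1 proved 0.13 Å too long, which counts as a hit. The second forming bond appears in the same structure with a C7-C6 distance of 2.78 Å. The forecast of 2.42 Å for C7-C6 proved 0.36 Å too short. The new bonds of the product come to a C4-C1 distance of 1.54 Å at the product end of the path and a C7-C6 distance of 1.56 Å.

By bond order is meant the Wiberg bond order in the IAO basis, by charge the IAO charge, at B3LYP-D3(BJ)/def2-SVP. The forming bonds at the saddle point appear as C4-C1 with a bond order of 0.45 at the transition state and C7-C6 with a bond order of 0.14. Within the diene ring stand C2-C3 with a bond order of 1.24, C4-C2 with a bond order of 1.32 and C3-C7 with a bond order of 1.63. The alkyne unit has C1-C6 with a bond order of 2.31. C4-C1 stands at 45% of its change in bond order, and C7-C6 stands at 14% of its change in bond order. On average the two forming bonds stand at 30% of their change in bond order. The blind forecast that the transition state would be early holds: this is an early transition state. The path has a single stage, and along the path C7-C6 lags behind C4-C1. Charge passes between the molecules: partner A has given up 0.28 e of charge at the transition state, and partner B has taken up 0.28 e of charge at the transition state.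

For the energies, unless something else is named, barriers are counted from the separated molecules and given in electronic energy, in the gas phase, at ωB97M-V/def2-TZVP//B3LYP-D3(BJ)/def2-SVP. Among the frontier orbitals stand the HOMO of partner A at -5.5 eV at B3LYP-D3(BJ)/def2-SVP and the LUMO of partner B at -1.7 eV at B3LYP-D3(BJ)/def2-SVP. The gap from the HOMO of partner B to the LUMO of partner A at B3LYP-D3(BJ)/def2-SVP, 8.2 eV, is larger than the gap from the HOMO of partner A to the LUMO of partner B at B3LYP-D3(BJ)/def2-SVP, 3.8 eV. The energy of the saddle point divides into distortion and interaction: the 12.7 kcal/mol of electronic energy to distort partner A, the 10.1 kcal/mol of electronic energy to distort partner B and the electronic interaction energy of -15.7 kcal/mol between them add up to the barrier of 7.1 kcal/mol in electronic energy above the separated molecules at B3LYP-D3(BJ)/def2-SVP in the gas phase. Over the entire step the calculation gives a -41.3 kcal/mol reaction energy in electronic energy between the separate, relaxed molecules of the two sides at ωB97M-V/def2-TZVP//B3LYP-D3(BJ)/def2-SVP in the gas phase. The barrier itself comes out as a 14.7 kcal/mol barrier in electronic energy above the separated molecules at ωB97M-V/def2-TZVP//B3LYP-D3(BJ)/def2-SVP in the gas phase. The blind forecast of 14.0 kcal/mol for the barrier in electronic energy above the separated molecules at ωB97M-V/def2-TZVP//B3LYP-D3(BJ)/def2-SVP in the gas phase proved 0.7 kcal/mol too low, which counts as a hit.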